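Question: for the cycloaddition `N#C/[CH:7]=[CH:9]/[CH:5]=[CH2:6].C/[CH:2]=[CH:4]/[N+](=O)[O-]>>C[C@H:2]1[C@@H:7](C#N)[CH:9]=[CH:5][CH2:6][C@@H:4]1[N+](=O)[O-]`, how does the computed barrier differ from one level of theory to another when the structures are kept as optimised at one level?

Answer. Start with the groups on the reacting atoms. In the diene `N#C/[CH:7]=[CH:9]/[CH:5]=[CH2:6]` the cyano group sits on C7, one end of the four-carbon chain, while the other end, C6, is an unsubstituted methylene. In the alkene `C/[CH:2]=[CH:4]/[N+](=O)[O-]` the methyl group sits on C2 and the nitro group on C4. The product `C[C@H:2]1[C@@H:7](C#N)[CH:9]=[CH:5][CH2:6][C@@H:4]1[N+](=O)[O-]` shows which ends meet. C6-C4 forms, joining the methylene end to the carbon that bears the nitro group. C7-C2 forms, joining the carbon with the cyano group to the carbon with the methyl group. C6-C5 and C9-C7 each drop to a single bond, C4-C2 drops to a single bond as well, and C5-C9 rises to a double bond. The product is a cyclohexene in which methyl, cyano and nitro groups stand on three neighbouring ring carbons. At the saddle point the reacting atoms form a ring of six atoms, and its shape is exo.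

How high is the barrier of this step, and how much energy does ring closure set free? A convention comes before any energy: the level is B3LYP-D3(BJ)/def2-SVP in the gas phase and the energies are given in electronic energy, unless something else is named; a barrier is counted from the separated molecules. The saddle point and the minima on both sides were optimised at that level, and every other level is a single point on those geometries. At the geometry's own level the calculation finds a barrier of 11.5 kcal/mol in electronic energy above the separated molecules at B3LYP-D3(BJ)/def2-SVP in the gas phase. Beside it stands a reaction energy in electronic energy between the separate, relaxed molecules of the two sides at B3LYP-D3(BJ)/def2-SVP in the gas phase that comes to -41.9 kcal/mol.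

What do the other levels give for the same step? Take them name by name, beginning with the relative of the geometry's own level. On the same geometries this step has a barrier of 23.1 kcal/mol in electronic energy above the separated molecules at B3LYP/def2-SVP//B3LYP-D3(BJ)/def2-SVP in the gas phase. Set against the starting value, in electronic energy in the gas phase, the change from B3LYP-D3(BJ)/def2-SVP to B3LYP/def2-SVP//B3LYP-D3(BJ)/def2-SVP raises the barrier, counted from the separated molecules, by 11.5 kcal/mol.

Next come two levels that share a functional name and differ in basis set. With the first of them the computed result is a barrier of 15.4 kcal/mol in electronic energy above the separated molecules at ωB97X-D/def2-SVP//B3LYP-D3(BJ)/def2-SVP in the gas phase; in electronic energy in the gas phase, the change from B3LYP-D3(BJ)/def2-SVP to ωB97X-D/def2-SVP//B3LYP-D3(BJ)/def2-SVP raises the barrier, counted from the separated molecules, by 3.9 kcal/mol. With the second one obtains a barrier of 19.5 kcal/mol in electronic energy above the separated molecules at ωB97X-D/def2-TZVP//B3LYP-D3(BJ)/def2-SVP in the gas phase, and in electronic energy in the gas phase, the change from B3LYP-D3(BJ)/def2-SVP to ωB97X-D/def2-TZVP//B3LYP-D3(BJ)/def2-SVP raises the barrier, counted from the separated molecules, by 8.0 kcal/mol.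

The remaining level supplies a barrier of 17.7 kcal/mol in electronic energy above the separated molecules at ωB97M-V/def2-TZVP//B3LYP-D3(BJ)/def2-SVP in the gas phase. For this level, in electronic energy in the gas phase, the change from B3LYP-D3(BJ)/def2-SVP to ωB97M-V/def2-TZVP//B3LYP-D3(BJ)/def2-SVP raises the barrier, counted from the separated molecules, by 6.2 kcal/mol.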